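`C[N+:1](=[CH2:9])[N-:7]C(=O)c1ccccc1.FC(F)[C:2]#[CH:4]`

Both reactions use the same alkyne, `C#CC(F)F`, and the same three-atom chain in its partner: a methylene end C9, double-bonded to N1, which carries a methyl group and a positive charge, and then N7, which carries a negative charge and a carbonyl group. The phenyl member is drawn here: `C[N+:1](=[CH2:9])[N-:7]C(=O)c1ccccc1.FC(F)[C:2]#[CH:4]>>C[N:1]1[CH2:9][C:2](C(F)F)=[CH:4][N:7]1C(=O)c1ccccc1`. C9-C2 forms, N7-C4 forms, and C9-N1 drops to a single bond. The product holds a five-membered ring.

What differs is the group on the carbonyl carbon: a phenyl ring in `[CH2:9]=[N+:1](C)[N-:7]C(=O)c1ccccc1`, a methoxy group in `[CH2:9]=[N+:1](C)[N-:7]C(=O)OC`. N7 gains a bond, the carbonyl carbon stands next to N7, and the changed group stands on that carbon. What does this change do to the barrier, and what does it do to each new bond?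

The barrier comes first. Here the level is ωB97M-V/def2-TZVP//B3LYP-D3(BJ)/def2-SVP in the gas phase, energies are told in electronic energy and a barrier is measured from the separated molecules, save where something else is named. In the calculation, going from the phenyl member to the methoxy member lowers the barrier in electronic energy above the separated molecules at ωB97M-V/def2-TZVP//B3LYP-D3(BJ)/def2-SVP in the gas phase by 1.1 kcal/mol, from 6.1 kcal/mol to 5.0 kcal/mol.

Where does the change show at the transition state? The changed group hangs on the carbonyl carbon at N7. The bond to take up now is N7-C4. In the optimised structures, N7-C4 at the transition state of the phenyl member, 2.33 Å, is longer than that bond at the transition state of the methoxy member, 2.28 Å.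

And at the other end of the chain? There, C9-C2 at the transition state of the methoxy member, 2.28 Å, is longer than that bond at the transition state of the phenyl member, 2.23 Å.

How far have the two new bonds come? The bond orders are of Wiberg's kind, in the IAO basis, at B3LYP-D3(BJ)/def2-SVP. Counted that way, the mean share of their change in bond order that the two forming bonds have made at the transition state of the phenyl member, 25%, and that at the transition state of the methoxy member, 25%, are about the same. Along the path, the transition state is early in both members.

How evenly do the two bonds change? The computed structures give the answer: the synchronicity at the transition state of the methoxy member, 0.89, is larger than that at the transition state of the phenyl member, 0.83.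

Where does the step end? Each product holds the new ring, with C2-C4 drawn as a double bond. Between the two ends of the step, the reaction energy in electronic energy between the separate, relaxed molecules of the two sides at ωB97M-V/def2-TZVP//B3LYP-D3(BJ)/def2-SVP in the gas phase for the phenyl member, -65.4 kcal/mol, is higher than that for the methoxy member, -69.4 kcal/mol.

One question remains: what do the two barriers come to at the level of the geometries? By the calculation, the barrier in electronic energy above the separated molecules at B3LYP-D3(BJ)/def2-SVP in the gas phase for the phenyl member, 2.2 kcal/mol, is higher than that for the methoxy member, 1.1 kcal/mol.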